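What the forecaster could see were two drawn molecules, the list of bonds that change, and the level and medium at which the answer was wanted. What it did not see was any energy, any length or any bond order from the calculation. The reaction is `CC[C:7](C(=O)OC)=[N+:4]=[N-:1].C1[CH:5]=[CH:3]1>>CC[C@:7]1(C(=O)OC)[N:4]=[N:1][C@H:3]2C[C@@H:5]12`, and partner A is `CC[C:7](=[N+:4]=[N-:1])C(=O)OC`, which bears N1, N4 and C7, and partner B is `[CH:3]1=[CH:5]C1`, which bears C3 and C5. As drawn, partner A carries an ethyl group and a methyl ester group on C7, which is joined through N4 to the terminal N1. Partner B is a ring of three carbons whose double bond lies between C3 and C5. In the product C7-C5 is a new bond and N1-C3 is a new bond, so a five-membered ring has closed, fused to the three-membered one along C5-C3.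

The forecaster reasoned that the small ring would make partner B a very reactive double bond, because bending its two alkene carbons toward tetrahedral geometry should cost unusually little distortion. It thought that the ester group would temper the nucleophilicity of C7, while the ethyl group was expected to push a little back. The forecaster assumed that the complex of the two partners would be only weakly bound, so the barrier counted from it should be low. On the two new bonds, the forecaster judged the diazo carbon to be the softer and more nucleophilic terminus and the terminal nitrogen the less willing one. It therefore expected C7-C5 to be the shorter contact at the transition state, and it expected N1-C3 to be noticeably longer. The forecaster argued that so exothermic an addition should pass through an early transition state, with both contacts expected to remain distant from their final single-bond lengths.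

The geometry comes before the energy. In the optimised saddle point the reacting atoms form a ring of five atoms, with the ester carbonyl group s-trans to the C7-N4 double bond, and the path has a single stage. On the carbon side the calculation finds C7-C5 measuring 2.29 Å at the transition state, to be set beside C7-C5 measuring 1.53 Å at the product end of the path. The blind forecast of 2.25 Å for C7-C5 at the transition state is 0.04 Å shorter than the calculated value and counts as a hit. The nitrogen side of the same structure has N1-C3 measuring 2.32 Å, and the ring once closed has N1-C3 measuring 1.45 Å at the product end of the path. For this second contact, the blind forecast of 2.55 Å for N1-C3 at the transition state is 0.23 Å longer than the calculated value.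

Lengths alone do not tell how much bonding has been made, and for that question a convention is needed: the bond orders are of Wiberg's kind, in the IAO basis and the charges are IAO charges, at B3LYP-D3(BJ)/def2-SVP. Between the two forming bonds, the bond order of C7-C5 at the transition state, 0.27, and that of N1-C3, 0.26, are about the same. Within the reacting ring the computed structure also shows a bond order of 1.62 for C5-C3 at the transition state and a bond order of 2.31 for N4-N1. Expressed as progress, C7-C5 has made 28% of its change in bond order, and N1-C3 has made 24% of its change in bond order. The same analysis returns a synchronicity of 0.94 at the transition state. As to where the saddle point lies along the path, the blind forecast that the transition state would be early holds: this is an early transition state.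

The flow of charge between the molecules can be stated as well: partner A has given up 0.08 e of charge at the transition state. Among the frontier orbitals, the gap from the HOMO of partner B to the LUMO of partner A at B3LYP-D3(BJ)/def2-SVP, 5.2 eV, is smaller than the gap from the HOMO of partner A to the LUMO of partner B at B3LYP-D3(BJ)/def2-SVP, 6.5 eV.

There remains the height of the barrier, and here the convention for energies has to be fixed: what follows is electronic energy at ωB97M-V/def2-TZVP on geometries from B3LYP-D3(BJ)/def2-SVP in the gas phase wherever nothing else is named, with each barrier counted from the complex of the two partners. The step as a whole comes with a -54.9 kcal/mol reaction energy in electronic energy between the minima at the two ends of the path at ωB97M-V/def2-TZVP//B3LYP-D3(BJ)/def2-SVP in the gas phase. The climb to the saddle point comes out as a 14.3 kcal/mol barrier in electronic energy above the complex of the two partners at ωB97M-V/def2-TZVP//B3LYP-D3(BJ)/def2-SVP in the gas phase. Set against this number, the blind forecast of 9.0 kcal/mol for the barrier in electronic energy above the complex of the two partners at ωB97M-V/def2-TZVP//B3LYP-D3(BJ)/def2-SVP in the gas phase lies 5.3 kcal/mol under the calculated value.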